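How high is the barrier when an amide with an aromatic ring on its nitrogen turns about its central bond, and how do the barriers rank across a series? In each the step is a rotation around the bond from carbon to nitrogen of an N-aryl amide. The three structures carry atom labels, and the discussion follows those labels throughout. The source of both geometries and energies is the neural network potential OrbMol v2.

The first structure is `c1ccnc(c1)-c1[c:6]([NH:2][C:1]([c:3]2ccccc2)=[O:5])cn(n1)C`, case A. Its axis, C1-N2, joins the amide carbon, which bears O5 and a phenyl ring through C3, to a nitrogen bearing H2 and C6. C6 belongs to a five-membered aromatic ring with two adjacent nitrogens, one of them methylated, and the neighbouring ring carbon carries a pyridine ring. C6 and H2 of case A trade places: C6 is on the side of O5 in the form it leaves, H2 in the form it reaches. At the saddle point C1-N2 of case A comes to 1.44 Å; it is 1.36 Å in the form it leaves and 1.37 Å in the form it reaches. C6-N2 of case A turns as well on the way, and C1-C3 of case A turns as well on the way.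

The second structure is `O=C(c1ccccc1F)c1c[nH][c:7](c1)[C:11](=[O:9])[NH:10][c:8]1c(cccc1F)F`, case B. Here C11 bears O9 and stands on C7 of a pyrrole ring, which also carries a benzoyl group with one fluorine on its aromatic ring. N10 bears H10 and C8 of a phenyl ring, and both ring neighbours of C8 carry fluorine. C8 and H10 of case B trade places: C8 is on the side of O9 in the form it leaves, H10 in the form it reaches. At the transition state C11-N10 of case B comes to 1.46 Å; it is 1.40 Å in the form it leaves and 1.39 Å in the form it reaches. A turn about N10-C8 of case B comes with the motion, and the group joined through C11-C7 of case B turns as well.

The third structure is `[NH:15]([c:17]1c(C)cc(cc1C)C)[C:14](C1=C(N2CCN=C2S1)C)=[O:13]`, case C. C14 bears O13 and a carbon of a five-membered sulfur ring, which is fused to a second five-membered ring holding two nitrogens. N15 bears H15 and C17 of a phenyl ring with methyl groups on both neighbours of C17 and opposite it. The side of O13 of case C is held by C17 in the form it leaves and by H15 in the form it reaches. At the saddle point C14-N15 of case C comes to 1.44 Å; it is 1.37 Å in the form it leaves and 1.37 Å in the form it reaches. N15-C17 of case C turns as well on the way.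

The energies now follow. Barriers count from the starting minimum, as gas-phase electronic energy. The calculation assigns a 7.4 kcal/mol barrier for case B and a 13.6 kcal/mol barrier for case C. The same scale carries a barrier of 19.1 kcal/mol for case A. Each barrier comes from one starting conformer only. The end of case B lies 1.0 kcal/mol above the start, and the end of case C lies at 0.3 kcal/mol against the start, which counts as level. From the lowest barrier to the highest the order is case B, case C, case A. The end of case A lies 7.2 kcal/mol above the start. These molecules differ in more than the groups next to the axis. The ranking belongs to these whole structures, each with its own rings on both sides of the amide. OrbMol v2 was fitted to ωB97M-V in def2-TZVPD. All figures here stand as that model computed them. Each molecule has one located transition state here, and others may exist.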